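`CCC(C)=[C:3]=[O:1].C[C:2](F)=[C:9]=O`

As drawn, C2 carries a methyl group and a fluorine atom, and a double bond joins it to C9, the central carbon of the ketene `C[C:2](F)=[C:9]=O`. C9 bears that molecule's oxygen as a terminal atom. In the other ketene, `CCC(C)=[C:3]=[O:1]`, the reacting atoms are the central carbon C3 and its terminal oxygen O1. The ethyl and methyl groups of this molecule stand one atom away from C3, on the unlabelled carbon double-bonded to it. Of the four reacting atoms, C2 alone carries substituents of its own; C3, C9 and O1 are bonded to nothing but atoms of the two chains.

Two bonds form between the molecules, and none breaks. The new bond C2-C3 forms between the substituted end of the fluorine-bearing ketene and the central carbon of its partner. The new bond C9-O1 forms between the central carbon of the fluorine-bearing ketene and the oxygen of its partner. In the same step, C2-C9 drops to a single bond and C3-O1 drops to a single bond.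

The product is `CC/C(C)=[C:3]1/[O:1][C:9](=O)[C@@:2]1(C)F`, and every atom of the two reactants remains in it. This molecule contains a four-membered ring. The ring runs from C2 to C3, on to O1, on to C9 and back to C2. C2 is now a ring carbon that keeps its methyl group and its fluorine atom. C9 is now a carbonyl carbon, with its original oxygen outside the ring. O1 is the ring oxygen, bonded to C3 and C9. C3 keeps its double bond to the carbon that carries the ethyl and methyl groups, and that carbon lies outside the ring.

For this reaction's class there is a card, counted over 37 reactions that we computed ourselves; as drawn, each is a [2+2] cycloaddition of two ketenes to a 4-alkylidene beta-lactone (the diketene type), and each has a path that joins its two ends; all of them pair two disubstituted ketenes. Energies are electronic energies at ωB97M-V/def2-TZVP//B3LYP-D3(BJ)/def2-SVP in the gas phase; a barrier counts from the separated molecules. On the card the middle eight tenths of the barriers run from 12.7 kcal/mol to 23.3 kcal/mol, around a median of 16.9 kcal/mol. How far such an estimate carries, the members show: left out in turn and given the median of the others, they are missed by 3.6 kcal/mol on the mean; for 38% of them the estimate lies within two kcal/mol. Made without this reaction, the estimate is 17.0 kcal/mol. Calculated, the barrier is 16.5 kcal/mol. Among the card's barriers this one lies inside the span that holds eight of ten. At 0.5 kcal/mol too high, the estimate's miss is smaller than the card's mean error of 3.6 kcal/mol. At the saddle point, C2-C3 measures 1.76 Å to 2.11 Å in eight of ten of the card's reactions, 1.99 Å by the card's estimate and 2.02 Å in the calculation; C9-O1 measures 2.18 Å to 2.48 Å in eight of ten of the card's reactions, 2.36 Å by the card's estimate and 2.29 Å in the calculation. By how far its bonds have changed, this is an early transition state.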